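Look at what sits on the reacting atoms in `[CH:1]#[N+:8][CH2-:9].C/[CH:4]=[CH:3]/C>>C[C@@H:4]1[CH:1]=[N:8][CH2:9][C@H:3]1C`: C1 carries one hydrogen, C9 carries two, and C3 and C4 carry one methyl group and one hydrogen each. The step drawn here, read from left to right, is a 1,3-dipolar cycloaddition of a nitrile ylide to an alkene. On the left, `[CH:1]#[N+:8][CH2-:9]` is a chain of three heavy atoms: C1 is joined by a triple bond to N8, which bears the formal plus charge, and N8 is joined to C9, which bears the formal minus charge. The alkene `C/[CH:4]=[CH:3]/C` has a double bond between C4 and C3, with its two methyl groups drawn trans. On the right, `C[C@@H:4]1[CH:1]=[N:8][CH2:9][C@H:3]1C` is one neutral molecule, a five-membered ring of C4, C1, N8, C9 and C3. C1-C4 and C9-C3 are the new bonds. C4-C3 drops to a single bond, and the ring's one double bond lies between C1 and N8, where the left side has the triple bond. No bond is gone outright. C3 and C4 are drawn as stereocentres. The energies are electronic, in the gas phase; a reaction energy is the difference between the separate, relaxed molecules of the two sides; both levels are run on one set of geometries, from B3LYP-D3(BJ)/def2-SVP. At M06-2X/def2-TZVP this step's reaction energy is -71.4 kcal/mol; at ωB97M-V/def2-TZVP it is -74.9 kcal/mol; that is a shift of -3.5 kcal/mol. Among the 262 steps counted for this class, the median shift is -3.8 kcal/mol, with eight of ten between -4.3 kcal/mol and -3.4 kcal/mol; this step, one of those counted, lies inside that span. Given a further step of the class, the estimate of the reaction energy at ωB97M-V/def2-TZVP is the value at M06-2X/def2-TZVP less 3.8 kcal/mol, allowing 0.5 kcal/mol, that span's farthest reach from its median; what the margin covers is the shift's spread among the counted steps, not the error of either level. Applied to this step, the rule turns -71.4 kcal/mol into -75.2 kcal/mol (less 3.8 kcal/mol), where ωB97M-V/def2-TZVP gives -74.9 kcal/mol, 0.3 kcal/mol away, inside the margin.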